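Two bonds have to be made in `C/[N+:9]([CH2-:4])=[CH:6]/C.CO[CH:3]=[CH2:1]>>CO[C@@H:3]1[C@H:6](C)[N:9](C)[CH2:4][CH2:1]1`: C6-C3 and C4-C1. None has to be broken outright. C3-C1 drops to a single bond, and so does C6-N9, while C4-N9 stands as a single bond in both drawings.

The step drawn here, read from left to right, is a 1,3-dipolar cycloaddition of an azomethine ylide to an alkene.

Read the left side atom by atom. In the ylide, N9 carries the positive charge and a methyl group, C4 is the negatively charged methylene end, and C6, doubly bonded to N9, carries a methyl group of its own. In the alkene, C3 carries the methoxy group and C1 is the methylene end. On the right, `CO[C@H:3]1[CH2:1][CH2:4][N:9](C)[C@H:6]1C` holds a five-membered ring. Going round it, the atoms are N9, C4, C1, C3 and C6. The two formal charges are gone there: N9 is a neutral ring nitrogen, C4 and C1 are neighbouring methylene groups, and the carbons that carry the methyl and methoxy groups are neighbours too. The transition state treated here is exo, with the methoxy group as the reference.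

Two conventions hold for all that comes next. The level is B3LYP-D3(BJ)/def2-SVP in the gas phase, the energies are given in electronic energy and a barrier is counted from the complex of the two partners, unless something else is named. Bond orders are Wiberg bond orders in the IAO basis.

How far apart are C6 and C3, and C4 and C1, on the way up? In the calculation, the point at 25% of the stretch of the path in which the bonds change has an electronic energy at B3LYP-D3(BJ)/def2-SVP in the gas phase of 5.0 kcal/mol above the complex of the two partners, with 2.66 Å for C6-C3 (bond order 0.19), 2.42 Å for C4-C1 (0.24).

Where does the transition state lie? On the computed path, the transition state lies at 32% of the stretch of the path in which the bonds change.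

How far have the bond changes come at that point? Judged by how far the bond changes have come at the transition state, 27% on average (under 40% early, over 60% late), the transition state is early; the per cent of the stretch says where it lies on the way, which is another measure.

How high is the barrier? The calculation gives a barrier that comes to 5.4 kcal/mol in electronic energy above the complex of the two partners at B3LYP-D3(BJ)/def2-SVP in the gas phase, and beside it stands a barrier that comes to 7.7 kcal/mol in electronic energy above the complex of the two partners at ωB97M-V/def2-TZVP//B3LYP-D3(BJ)/def2-SVP in the gas phase. The path has a single stage.

What lengths do C6-C3 and C4-C1 reach on the far side of the transition state? Along the path, the point at 97% of the stretch of the path in which the bonds change has an electronic energy at B3LYP-D3(BJ)/def2-SVP in the gas phase of 44.4 kcal/mol below the complex of the two partners, with 1.78 Å for C6-C3 (bond order 0.87), 1.57 Å for C4-C1 (0.98).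

The point at 97% of that stretch is not the path's end: its energy stands 13.3 kcal/mol above the minimum at the product end of the path. The computed step has a reaction energy of -57.7 kcal/mol in electronic energy between the minima at the two ends of the path at B3LYP-D3(BJ)/def2-SVP in the gas phase.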